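`c1ccc([CH:7]=[N+:9]=[N-:1])cc1.COC[CH:3]=[CH2:8]`

A phenyl ring and one hydrogen sit on C7, and a methoxymethyl group and one hydrogen sit on C3, in the step `c1ccc([CH:7]=[N+:9]=[N-:1])cc1.COC[CH:3]=[CH2:8]>>COC[C@@H:3]1[N:1]=[N:9][C@H:7](c2ccccc2)[CH2:8]1`. As drawn, from left to right, this step is a 1,3-dipolar cycloaddition of a diazo compound to an alkene. On the left stands `[N-:1]=[N+:9]=[CH:7]c1ccccc1`, phenyldiazomethane. Its C7 is drawn double to N9, and N9 is drawn double to the end nitrogen N1, with a formal plus charge on N9 and a formal minus charge on N1. Its partner is `[CH2:8]=[CH:3]COC`, allyl methyl ether. C3 is drawn double to C8, a bare methylene end with two hydrogens and no other group, while the side chain on C3 runs through a methylene to the ether oxygen and its methyl group. On the right stands one neutral molecule, `COC[C@H:3]1[CH2:8][C@@H:7](c2ccccc2)[N:9]=[N:1]1`, with a ring of five atoms: C3, N1, N9, C7 and C8. The new bonds are C7-C8 and N1-C3. C7-N9 drops to a single bond, and C8-C3 drops to a single bond. The two ring nitrogens carry no formal charge on this side. C8 is now a ring methylene between C3 and C7, and C3 and C7 are both drawn as stereocentres. The energies are electronic, in the gas phase; each reaction energy is taken between the separate, relaxed molecules of the two sides; both levels are run on one set of geometries, from B3LYP-D3(BJ)/def2-SVP. This step's reaction energy reads -25.9 kcal/mol at B3LYP/def2-SVP and -33.3 kcal/mol at B3LYP-D3(BJ)/def2-SVP: the reaction energy shifts by -7.4 kcal/mol. In this class, with 719 steps counted, the median shift is -7.8 kcal/mol and eight of ten fall between -9.7 kcal/mol and -6.3 kcal/mol; this step is among those counted and lies inside that span. With a further step of this class in hand, the estimate of the reaction energy at B3LYP-D3(BJ)/def2-SVP is the value at B3LYP/def2-SVP less 7.8 kcal/mol, with a margin of 1.9 kcal/mol, as far as that span reaches from the median; that margin is on the change of level alone. This step by the rule: -25.9 kcal/mol less 7.8 kcal/mol comes to -33.7 kcal/mol; at B3LYP-D3(BJ)/def2-SVP the calculation gives -33.3 kcal/mol, a gap of 0.4 kcal/mol, inside the margin.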